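Groups on the reacting atoms, straight from the drawing: `C[C:1](=O)/[C:5](C)=[CH:8]\[C:7](N)=O>>C[C:1](=O)[C:7](N)=O.C[C:5]#[CH:8]`. A class means here the same pattern of bonds that form, break or change their order, between the same elements; its members are steps of two public data sets, computed anew.

The starting molecule is an open-chain unsaturated ketone that also carries a primary amide. C1 is the ketone carbonyl carbon: it holds a methyl group and its oxygen, and it is bonded to C5. C5 is an alkene carbon with a methyl group of its own. C8, its partner in the double bond, holds one hydrogen and is bonded to C7. C7 is the amide carbonyl carbon, with its oxygen and its amino group, and C8 is its one carbon neighbour. The chain of reacting atoms runs C1, C5, C8, C7, with the acetyl group on one alkene carbon and the amide group on the other.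

Two bonds break in this step: C1-C5 and C7-C8. Each alkene carbon loses its carbonyl neighbour. The two carbonyl carbons, at the ends of the chain, are the atoms that become bonded to each other. At the saddle point, C1, C5, C8 and C7 form a ring of four atoms. One molecule gives two. New in `C[C:1](=O)[C:7](N)=O`, a keto amide, is the C7-C1 bond, which now joins the acetyl carbon directly to the amide carbon. New in propyne, `[CH:8]#[C:5]C`, is the triple bond: C5-C8 rises to a triple bond, with C5 bearing the methyl group and C8 the hydrogen.

The geometries come from B3LYP-D3(BJ)/def2-SVP; the barriers, electronic energies in the gas phase, count from the minimum at the reactant end of the path. At M06-2X/def2-TZVP this step's barrier is 96.1 kcal/mol, at ωB97M-V/def2-TZVP 97.4 kcal/mol: a move by +1.3 kcal/mol. For that change the class's median is -0.1 kcal/mol over 64 steps computed alike; eight of ten lie between -2.3 kcal/mol and +1.7 kcal/mol; this step lies inside that span. The class's median move, -0.1 kcal/mol, is small: what counts on a next step of this class computed alike is the allowance: the barrier at M06-2X/def2-TZVP with the median added came within 2.2 kcal/mol of the barrier at ωB97M-V/def2-TZVP in eight of ten or more of these steps. This step's own sum, 96.0 kcal/mol, misses its barrier at ωB97M-V/def2-TZVP by 1.4 kcal/mol: within the allowance; taken as it is, the barrier at M06-2X/def2-TZVP misses that at ωB97M-V/def2-TZVP by 1.3 kcal/mol; this step is one of the 64 steps counted.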